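Student: What happens to the atoms on the way through this reaction: `FC(F)(F)c1cccc(/[CH:6]=[CH:8]/[O:7][CH2:9][CH:1]=[CH2:3])c1>>FC(F)(F)c1cccc([C@H:6]([CH2:3][CH:1]=[CH2:9])[CH:8]=[O:7])c1`?

Tutor: Let us take it slowly and start at the reactant end of the path, with the ether as you drew it. Read the chain of atoms off the left-hand structure. C6 carries the benzene ring with its trifluoromethyl group, and C6 is double-bonded to C8. C8 is joined to O7, O7 to the methylene carbon C9, and C9 to C1. C1 is double-bonded to the terminal carbon C3. That makes a line of six atoms, with a substituted vinyl group on one side of O7 and an allyl group on the other.

Now read the right-hand structure in the same way. C6 holds the benzene ring, a hydrogen, C8 and C3. C8 is an aldehyde carbon, double-bonded to O7. C3 is joined to C1, and C1 is double-bonded to C9, which is now a terminal methylene group.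

As drawn, from left to right, this step is a Claisen-type [3,3]-sigmatropic rearrangement of an allyl vinyl or allyl aryl ether, sulfide or amine.

Set the two structures side by side and the bookkeeping comes out. C6-C3 forms and O7-C9 breaks. C8-O7 rises to a double bond, and so does C9-C1. C6-C8 drops to a single bond, and so does C1-C3. At the transition state the reacting atoms form a ring of six atoms, a chair.

The drawing stops there, and the calculation has to take us along the path. For its numbers, the level is B3LYP-D3(BJ)/def2-SVP in the gas phase and the energies are given in electronic energy, unless something else is named; a barrier is counted from the minimum at the reactant end of the path. Bond orders are Wiberg bond orders in the IAO basis.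

Keep your eye on C6-C3 and O7-C9. At 24% of the stretch of the path in which the bonds change the electronic energy at B3LYP-D3(BJ)/def2-SVP in the gas phase is 23.3 kcal/mol above the minimum at the reactant end of the path, with C6-C3 at 2.51 Å (bond order 0.15), O7-C9 at 1.78 Å (0.61).

Where does the transition state lie? The transition state comes at 38% of the stretch of the path in which the bonds change. Judged by how far the bond changes have come at the transition state, 43% on average (under 40% early, over 60% late), the transition state is central; the per cent of the stretch says where it lies on the way, which is another measure.

How high is it? The calculation finds a barrier in electronic energy above the minimum at the reactant end of the path at B3LYP-D3(BJ)/def2-SVP in the gas phase that comes to 25.6 kcal/mol. Beside it stands a barrier in electronic energy above the minimum at the reactant end of the path at ωB97M-V/def2-TZVP//B3LYP-D3(BJ)/def2-SVP in the gas phase that comes to 30.7 kcal/mol.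

Do C6-C3 and O7-C9 change together, or one after the other? Along the path C6-C3 lags behind O7-C9. Along the path the bonds change in one stage.

How far along the stretch does each of these two bonds reach half of its change? O7-C9 reaches half of its change at 33% of the stretch of the path in which the bonds change, and C6-C3 reaches half of its change at 56% of that stretch.

Look once more at C6-C3 and O7-C9. At 99% of the stretch of the path in which the bonds change the electronic energy at B3LYP-D3(BJ)/def2-SVP in the gas phase is 2.4 kcal/mol below the minimum at the reactant end of the path, with C6-C3 at 1.62 Å (bond order 0.91), O7-C9 at 2.54 Å (0.02). The point at 99% of that stretch is not the path's end: its energy stands 9.9 kcal/mol above the minimum at the product end of the path. The step has a -12.3 kcal/mol reaction energy in electronic energy between the minima at the two ends of the path at B3LYP-D3(BJ)/def2-SVP in the gas phase.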